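A: Start with the bonds. In `C=[C:3]([C:4](N)=O)[NH:2][CH:5](O)[OH:1]` three bonds break: O1-H1, C5-N2 and C4-C3. One bond forms, C4-H1.
B: So H1 leaves the hydroxyl oxygen O1 and ends on the amide carbon C4. What is left of the rest?
A: Three fragments. C5 keeps O1 and its other hydroxyl group and becomes `[O:1]=[CH:5]O`. C4 carries its amino group, its oxygen and H1 away as `N[CH:4]=O`. N2 and C3 stay joined, with the methylene end still on C3, as `C=[C:3]=[NH:2]`.
B: And the two bonds that stay but change character?
A: C5-O1 rises to a double bond, and N2-C3 rises to a double bond as well.
B: Trace the reacting atoms for me.
A: O1, H1, C4, C3, N2, C5 and back to O1. At the saddle point the reacting atoms form a ring of six atoms.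
B: Where were the geometries found?
A: At B3LYP-D3(BJ)/def2-SVP, for the saddle point and the minima on both sides alike. Every other level is a single point on those geometries.
B: Then my questions. How high is the barrier for cutting three bonds in the same step? How far does the number differ between these levels? What does the reaction energy come to?
A: The convention comes before any number: energies are given in electronic energy at B3LYP-D3(BJ)/def2-SVP in the gas phase, unless something else is named, and a barrier is counted from the minimum at the reactant end of the path.
B: Good. Now the barriers.
A: For this fragmentation, on the geometries optimised at B3LYP-D3(BJ)/def2-SVP, the saddle point's and those of the minima on both sides, the barrier in electronic energy above the minimum at the reactant end of the path in the gas phase comes to 79.2 kcal/mol at B3LYP-D3(BJ)/def2-SVP, 78.8 kcal/mol at B3LYP/def2-SVP, 84.7 kcal/mol at M06-2X/def2-TZVP and 84.0 kcal/mol at ωB97M-V/def2-TZVP.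
B: The reaction energies, in the same order of levels?
A: The geometry's own level has a reaction energy in electronic energy between the minima at the two ends of the path at B3LYP-D3(BJ)/def2-SVP in the gas phase that comes to 16.0 kcal/mol. Next stands a reaction energy in electronic energy between the minima at the two ends of the path at B3LYP/def2-SVP//B3LYP-D3(BJ)/def2-SVP in the gas phase that comes to 12.6 kcal/mol.
B: And the two remaining levels?
A: The calculation finds a reaction energy in electronic energy between the minima at the two ends of the path at M06-2X/def2-TZVP//B3LYP-D3(BJ)/def2-SVP in the gas phase that comes to 20.1 kcal/mol. The fourth value is a reaction energy in electronic energy between the minima at the two ends of the path at ωB97M-V/def2-TZVP//B3LYP-D3(BJ)/def2-SVP in the gas phase that comes to 18.4 kcal/mol.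
B: Now the shifts of the barrier against the geometry's own level.
A: In electronic energy in the gas phase, the change from B3LYP-D3(BJ)/def2-SVP to B3LYP/def2-SVP//B3LYP-D3(BJ)/def2-SVP moves the barrier, counted from the minimum at the reactant end of the path, by 0.5 kcal/mol, which counts as about the same.
B: Then the next one.
A: In electronic energy in the gas phase, the change from B3LYP-D3(BJ)/def2-SVP to M06-2X/def2-TZVP//B3LYP-D3(BJ)/def2-SVP raises the barrier, counted from the minimum at the reactant end of the path, by 5.4 kcal/mol.
B: And the fourth level?
A: In electronic energy in the gas phase, the change from B3LYP-D3(BJ)/def2-SVP to ωB97M-V/def2-TZVP//B3LYP-D3(BJ)/def2-SVP raises the barrier, counted from the minimum at the reactant end of the path, by 4.7 kcal/mol.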